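Begin with the drawing: `[cH:8]1[cH:5][n:11][n:4][cH:7][n:10]1.CS[CH:9]=[CH2:6]>>CS[C@@H:9]1[C@@H:7]2[N:4]=[N:11][C@@H:5]([CH:8]=[N:10]2)[CH2:6]1`. The ring partner `[cH:8]1[cH:5][n:11][n:4][cH:7][n:10]1` has a hydrogen on each of its three carbons, C5, C7 and C8, and its other three ring atoms are nitrogens. C5 and C7 lie across the ring from each other, and these two carbons take the new bonds. C7 sits between N4 and N10; C5 sits between C8 and N11. The alkene partner `[CH2:6]=[CH:9]SC` offers C6, a bare methylene end, and C9, which carries the methylthio group through its sulfur atom. Two bonds form: C5-C6 and C7-C9. The varied group therefore stands directly on an atom that gains a bond. In the other member the alkene is `[CH2:6]=[CH2:9]`: a hydrogen stands on C9, and the ring partner stays the same.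

Open questions for later me. What does the group on C9 do to the barrier? What happens to the length of each new bond at the transition state? How evenly do the two bonds change? Where does the step end?

Ground rules for the numbers: energies are given in electronic energy at ωB97M-V/def2-TZVP//B3LYP-D3(BJ)/def2-SVP in the gas phase, unless something else is named, and a barrier is counted from the separated molecules. Now the group's effect: from the hydrogen member to the methylthio member the barrier in electronic energy above the separated molecules at ωB97M-V/def2-TZVP//B3LYP-D3(BJ)/def2-SVP in the gas phase goes up by 4.2 kcal/mol, from 18.3 kcal/mol to 22.5 kcal/mol.

On to the transition states. C9 is the changed atom, and it sits in C7-C9. The bond to ask about next is C7-C9. C7-C9 at the transition state of the hydrogen member, 2.13 Å, is shorter than that bond at the transition state of the methylthio member, 2.23 Å. Then the bond at the methylene end, C5-C6. C5-C6 at the transition state of the methylthio member, 2.03 Å, is shorter than that bond at the transition state of the hydrogen member, 2.16 Å. Setting the two bonds of one structure side by side, C7-C9 at the transition state of the methylthio member, 2.23 Å, is longer than C5-C6, 2.03 Å.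

The bond orders are of Wiberg's kind, in the IAO basis, at B3LYP-D3(BJ)/def2-SVP. How far has each new bond come? C7-C9 and C5-C6 are about equally far along at the transition state of the hydrogen member. And the pair on average? The mean share of their change in bond order that the two forming bonds have made at the transition state of the hydrogen member, 41%, and that at the transition state of the methylthio member, 43%, are about the same. How evenly do the two bonds change? The synchronicity at the transition state of the methylthio member, 0.84, is smaller than that at the transition state of the hydrogen member, 0.99. Where do the saddle points sit on the path? The transition state is central in both members.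

Now the end of the step. The product `CS[C@@H:9]1[C@@H:7]2[N:4]=[N:11][C@@H:5]([CH:8]=[N:10]2)[CH2:6]1` is a bridged ring: C6-C9 drops to a single bond, N11-N4 rises to a double bond, and C8-N10 rises to a double bond. For the energy of that step, the reaction energy in electronic energy between the separate, relaxed molecules of the two sides at ωB97M-V/def2-TZVP//B3LYP-D3(BJ)/def2-SVP in the gas phase for the hydrogen member, -21.1 kcal/mol, is lower than that for the methylthio member, -16.5 kcal/mol.

One more pair of barriers to keep beside the first: the barrier in electronic energy above the separated molecules at B3LYP-D3(BJ)/def2-SVP in the gas phase for the methylthio member, 17.7 kcal/mol, is higher than that for the hydrogen member, 14.9 kcal/mol.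

And the barrier against the C5-C6 distance at the transition state?

In this pair the lower barrier in electronic energy above the separated molecules at ωB97M-V/def2-TZVP//B3LYP-D3(BJ)/def2-SVP in the gas phase goes with the longer C5-C6 distance at the transition state.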